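What sits on the reacting atoms? In `C/[N+:8]([CH2-:1])=[CH:6]\C#N` C1 is a bare methylene end carrying the formal negative charge, N8 bears a methyl group and the formal positive charge, and C6 carries a cyano group. In `CC[C:9]#[CH:3]` C3 is the terminal carbon with only a hydrogen, while C9 holds the ethyl group. C1-C3 forms and C6-C9 forms, so a five-membered ring closes in `CCC1=CCN(C)[C@@H]1C#N`.

How high would one place the saddle point from this alone? The forecaster reasoned that such a ylide is a high-energy dipole that should react with little resistance. It reasoned that the cyano group should steady the dipole somewhat, and that this would take away some reactivity. The forecaster judged the alkyne to be unactivated, so it expected a low barrier but not a negligible one. For the reaction energy the forecaster argued that pi bonding would be traded for two new carbon-carbon sigma bonds, so it expected a strongly negative value.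

Any energy needs its convention stated: what follows is electronic energy at ωB97M-V/def2-TZVP on geometries from B3LYP-D3(BJ)/def2-SVP in the gas phase wherever nothing else is named, with each barrier counted from the separated molecules. With that settled, the calculation gives a barrier in electronic energy above the separated molecules at ωB97M-V/def2-TZVP//B3LYP-D3(BJ)/def2-SVP in the gas phase that comes to 2.6 kcal/mol. Set against this number, the blind forecast of 13.0 kcal/mol for the barrier in electronic energy above the separated molecules at ωB97M-V/def2-TZVP//B3LYP-D3(BJ)/def2-SVP in the gas phase lies 10.4 kcal/mol over the calculated value. On the product side stands a -77.7 kcal/mol reaction energy in electronic energy between the separate, relaxed molecules of the two sides at ωB97M-V/def2-TZVP//B3LYP-D3(BJ)/def2-SVP in the gas phase. The blind forecast of -66.0 kcal/mol for the reaction energy in electronic energy between the separate, relaxed molecules of the two sides at ωB97M-V/def2-TZVP//B3LYP-D3(BJ)/def2-SVP in the gas phase lies 11.7 kcal/mol over the calculated value.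

Which kind of energy is meant, though? With vibrations counted at rest, going from electronic energy to electronic energy with zero-point energy at B3LYP-D3(BJ)/def2-SVP in the gas phase raises the barrier, counted from the separated molecules, by 1.2 kcal/mol. One kind further, going from electronic energy to enthalpy at B3LYP-D3(BJ)/def2-SVP in the gas phase moves the barrier, counted from the separated molecules, by 0.7 kcal/mol, which counts as about the same. Then the same saddle point shows a barrier in free energy (harmonic, 1 atm) above the separated molecules at ωB97M-V/def2-TZVP//B3LYP-D3(BJ)/def2-SVP in the gas phase that comes to 16.0 kcal/mol. How are the softest vibrations handled? After Grimme, each vibration's entropy is placed between that of a harmonic oscillator and that of a free rotor, closer to the rotor the softer the vibration, while zero-point energy and enthalpy stay harmonic. Treated in that way, the step has a barrier in free energy (low modes after Grimme, 1 atm) above the separated molecules at ωB97M-V/def2-TZVP//B3LYP-D3(BJ)/def2-SVP in the gas phase that comes to 16.5 kcal/mol. With the other standard state one obtains a barrier in free energy (low modes after Grimme, 1 M) above the separated molecules at ωB97M-V/def2-TZVP//B3LYP-D3(BJ)/def2-SVP in the gas phase that comes to 14.6 kcal/mol.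

What do other levels say? Here on the geometries optimised at B3LYP-D3(BJ)/def2-SVP, the saddle point's and those of the minima on both sides, the barrier in electronic energy above the separated molecules in the gas phase comes to 0.0 kcal/mol at B3LYP-D3(BJ)/def2-SVP, -1.2 kcal/mol at PBE0-D3(BJ)/def2-SVP, 1.7 kcal/mol at ωB97X-D/def2-SVP, 4.1 kcal/mol at ωB97X-D/def2-TZVP and 2.6 kcal/mol at ωB97M-V/def2-TZVP. And a surrounding medium? For the one solvent, going from the gas phase to the SMD (solvation model based on density) continuum model of toluene at B3LYP-D3(BJ)/def2-SVP, in electronic energy, raises the barrier, counted from the separated molecules, by 2.1 kcal/mol. For the other, going from the gas phase to the SMD (solvation model based on density) continuum model of acetonitrile at B3LYP-D3(BJ)/def2-SVP, in electronic energy, raises the barrier, counted from the separated molecules, by 3.6 kcal/mol.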